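Which bonds change between the two sides of `COC[C:5]#[N+:6][CH-:1]/[C:8](C)=[N:2]/C>>COC[c:5]1[n:2](C)[c:8](C)[cH:1][n:6]1`, and what does the calculation give for this step?

As drawn, from left to right, this step is a ring closure of a C-imidoyl nitrile ylide to an imidazole.

At C5 of the reactant sits a methoxymethyl group, and C5 is joined by a triple bond to N6, which carries the formal positive charge. N2, the other reacting atom, bears a methyl group and is the nitrogen end of the double bond C8-N2. C8 carries a methyl group of its own, and C1, which holds one hydrogen, carries the formal negative charge. The reactant is an open chain, with C5 and N2 at the two ends of the run C5, N6, C1, C8, N2. The one new bond is C5-N2, and it closes that run. The product holds a ring of five atoms. The drawing loses no connection between any two atoms; bond orders change instead. C8-N2 drops to a single bond. C1-C8 rises to a double bond. C5-N6 drops to a double bond in a Kekulé drawing of the ring. Both formal charges are gone on the product side. There, N2 is a ring nitrogen bonded to three atoms, and N6 is a ring nitrogen bonded to two.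

For both reaction energies the reactant side's energy is taken off the product side's: a difference between the reactant and the product, each at its lowest located minimum; the class is one in which one molecule becomes another; everything here is at B3LYP-D3(BJ)/def2-SVP in the gas phase, the geometries and harmonic frequencies too; each species counts as an ideal gas at 1 atm, 298.15 K. A correction of +4.2 kcal/mol leads from this step's reaction energy of -60.9 kcal/mol in electronic energy to -56.7 kcal/mol in free energy. +2.0 kcal/mol is the entropy term by itself: with the count of molecules unchanged, translation carries over and rotation nearly so; zero-point energy and thermal enthalpy make up the other +2.2 kcal/mol of the correction. Taking every class together, over 14,077 computed steps in which one molecule becomes another, none larger than 26 non-hydrogen atoms, around a median of 0.0 kcal/mol, four in five of the corrections lie from -1.7 kcal/mol to +2.8 kcal/mol; a step of an unknown class can go by its electronic reaction energy alone, give or take 2.8 kcal/mol. Counting this class alone, 43 steps give a median correction of +4.9 kcal/mol, four in five between +4.0 kcal/mol and +5.7 kcal/mol; the step told here stands inside that range. With the class known, add 4.9 kcal/mol to a further step's electronic reaction energy to get the one in free energy, with a margin of 0.9 kcal/mol (how far that range reaches from its median); neither margin says how accurate a reaction energy is at this level: each measures the spread of the correction. On this step the coarser rule adds nothing: -60.9 kcal/mol against -56.7 kcal/mol computed, 4.2 kcal/mol apart, outside the coarser rule's margin of 2.8 kcal/mol. With the class's median instead, -60.9 kcal/mol plus 4.9 kcal/mol makes -56.0 kcal/mol, 0.7 kcal/mol away from the computed -56.7 kcal/mol, inside the class's margin of 0.9 kcal/mol; the nearer estimate is the class's.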